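How high is the barrier in this step, `[C:8]1([O:4][CH2:1][CH:9]=[CH2:6])C2C(NC(=C(C)C)C=2O[C@@H]([CH:7]=1)C[C@@H](O)C)=O>>[C@H:7]1([C@H](OC2C(=C(C)C)NC(C=2[C:8]1=[O:4])=O)C[C@@H](O)C)[CH2:6][CH:9]=[CH2:1]`, and how long are the two changing bonds at its saddle point?

On seeing these structures, the forecaster pictured a concerted shift through one cyclic array of C7, C8, O4, C1, C9 and C6. Let us read the drawing slowly before we go on. In the reactant, O4 joins ring carbon C8 to C1 of the allyl group, C7 is double-bonded to C8, and C6 is the terminal methylene carbon of the allyl group. In the product, C6 is bonded to C7, the terminal double bond lies between C9 and C1, and O4 is the ketone oxygen on C8. C6-C7 forms and C1-O4 breaks. Meanwhile C8-C7 becomes a single bond, O4-C8 rises to a double bond, C9-C1 rises to a double bond, and C6-C9 turns into a single bond.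

Read left to right, the step is the Claisen rearrangement of an allyl enol ether.

The forecaster reasoned that the electron-poor fused lactam ring on C8 would make the O4 side a somewhat better leaving fragment. That effect should weaken C1-O4 and lower the barrier slightly. Against it, the forecaster mistakenly argued that the push-pull conjugation of the reactant would be partly lost, though that conjugation runs from the ring oxygen to the lactam carbonyl and survives the step. The neighbouring hydroxyalkyl side chain should also impede the approach of C6 to C7. The forecaster judged the barrier from the balance of these effects. The forecaster expected C1-O4 to be stretched slightly beyond its value in the parent system, because of the acceptor-substituted oxygen fragment. The forming C6-C7 bond would be long at the saddle point.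

Now we can turn to the calculation. A neural network potential named OrbMol v2 provided energies and geometries. Gas-phase electronic energy is meant, measured from the starting minimum.

The balance between reactant and product comes out as a -23.1 kcal/mol reaction energy from one end of the path to the other. For the climb itself, the step has a 28.1 kcal/mol barrier. The blind guess of 28.0 kcal/mol for the barrier turned out 0.1 kcal/mol too low. The path started from a single starting conformer.

Next, look at the bonds around the saddle point. Here GFN2-xTB supplied the Wiberg bond orders. The two bonds that form and break show a C6-C7 bond order of 0.36 in the transition structure and a C1-O4 bond order of 0.50. Around C8 the calculation returns a C8-C7 bond order of 1.40 and an O4-C8 bond order of 1.34. On the allyl side stand a C9-C1 bond order of 1.34 and a C6-C9 bond order of 1.54.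

That leaves the lengths you asked about. The breaking bond shows a C1-O4 length of 1.44 Å at the reactant end, against C1-O4 at 1.83 Å in the transition state. The forecast of 1.98 Å for C1-O4 turned out 0.15 Å too long.

The new bond comes with C6-C7 measuring 1.54 Å in the path's last minimum, against C6-C7 at 2.18 Å at the transition state. The guess of 2.30 Å for C6-C7 lay 0.12 Å too long. The potential approximates ωB97M-V with def2-TZVPD. To agree with DFT on like steps, the energy of the saddle point was lowered by three tenths of a kcal/mol.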